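`C[C:4]#[N+:1][C-:2](F)[CH:6]=[CH2:3]>>C[C:4]1=[N:1][C:2](F)=[CH:6][CH2:3]1`

`C[C-:2]([CH:6]=[CH2:3])[N+:1]#[C:4]C>>C[C:2]1=[CH:6][CH2:3][C:4](C)=[N:1]1`

Each of the two reactions drawn here, read from left to right, is a 1,5-electrocyclisation of a C-vinyl nitrile ylide.

The single change between the two structures is the group on C2: a fluorine atom in the fluoro member, a methyl group in the methyl member. Everything else is shared. Each reactant is an open chain running C4, N1, C2, C6, C3, with a methyl group on C4, a methylene end at C3, the formal positive charge on N1 and the formal negative charge on C2. One new bond forms, C4-C3, and it closes a five-membered ring of C4, N1, C2, C6 and C3; as drawn, no bond breaks. In the same step N1-C4 drops from a triple to a double bond, C6-C3 drops to a single bond and C2-C6 rises to a double bond. C2 is neither end of the new bond: N1 stands between it and C4, and C6 between it and C3. The products are neutral rings with a methylene unit at C3: `CC1=NC(F)=CC1` from the fluoro member and `CC1=CCC(C)=N1` from the methyl member.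

The geometries come from B3LYP-D3(BJ)/def2-SVP for both kinds of energy, the harmonic frequencies from the same level; the level B3LYP-D3(BJ)/def2-SVP and the gas phase hold for every barrier here; for either member a barrier is the height above the reactant at its lowest located minimum; two barriers that lie 1.0 kcal/mol or less apart count as too close to call; the zero-point-corrected energy is the electronic energy plus the zero-point energy of the harmonic vibrations.

In electronic energy one finds a barrier of 11.6 kcal/mol for the fluoro member and of 13.3 kcal/mol for the methyl member; the gap is 1.7 kcal/mol, and the lower barrier is the fluoro member's.

In the zero-point-corrected energy the barrier is 11.3 kcal/mol for the fluoro member and 12.7 kcal/mol for the methyl member; between the two lies a gap of 1.4 kcal/mol, the fluoro member being the lower.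

The fluoro member's barrier moves by -0.3 kcal/mol from electronic energy to the zero-point-corrected energy, the methyl member's by -0.6 kcal/mol; the gap between the two, counted as the methyl member's barrier less the fluoro member's, changes from +1.7 kcal/mol to +1.4 kcal/mol, by 0.3 kcal/mol.

With 112 pairs of 98 reactions of this class counted, barriers move by 0.4 kcal/mol in the median, gaps by 0.1 kcal/mol, each taken without its sign; in eight of ten pairs the gap moves by 0.3 kcal/mol at most; of the 57 pairs whose gap is called in electronic energy, the order is kept in the zero-point-corrected energy by 54, turned round by none and too close to call for 3; the count holds this pair too.

For a further pair of this class, the gap in electronic energy carries over to the zero-point-corrected energy as it is, within 0.3 kcal/mol in eight cases of ten; a barrier by itself moves by 0.4 kcal/mol in the median, at least twice as far as a gap (0.1 kcal/mol); how true the harmonic treatment is lies outside these numbers.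

With 0.3 kcal/mol, the move of this pair's gap lies within the 0.3 kcal/mol that eight of ten keep; the order of the two holds, with the fluoro member the lower in electronic energy as in the zero-point-corrected energy.

How often such an estimate holds was counted on some computed cases of the class; for further cases it may hold less often.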